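The ring of atoms in which the bonds change can be traced in the reaction as drawn: `c1ccc([CH:4]=[N+:2]=[N-:7])cc1.C[C:9]#[C:6]CO>>C[C:9]1=[C:6](CO)[N:7]=[N:2][C@H:4]1c1ccccc1`. At the saddle point the reacting atoms C4, N2, N7, C6 and C9 form a ring of five atoms.

As drawn, from left to right, this step is a 1,3-dipolar cycloaddition of a diazo compound to an alkyne.

What has to change? C4 carries the phenyl ring and a hydrogen, N2 stands in the middle of the diazo unit and N7 at its end. The alkyne has a methyl group on C9 and a hydroxymethyl group on C6. Two bonds form, C4-C9 and N7-C6, and the product contains a five-membered ring. C4-N2 drops to a single bond. C9-C6 is a triple bond in the alkyne and a double bond in the product.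

The saddle point and the minima on both sides were optimised at B3LYP-D3(BJ)/def2-SVP, and each of the other levels is a single point on those geometries. How high is the barrier at the level of the optimisation? What does each of the other levels give, and how far does each value lie from that one?

Here the level is B3LYP-D3(BJ)/def2-SVP in the gas phase, energies are told in electronic energy and a barrier is measured from the separated molecules, save where something else is named. For this step the calculation finds a barrier of 12.4 kcal/mol in electronic energy above the separated molecules at B3LYP-D3(BJ)/def2-SVP in the gas phase.

Two of the other levels share one functional name and differ in basis set. The step has a barrier of 19.2 kcal/mol in electronic energy above the separated molecules at B3LYP/6-31G(d)//B3LYP-D3(BJ)/def2-SVP in the gas phase. Its partner level yields a barrier of 21.0 kcal/mol in electronic energy above the separated molecules at B3LYP/def2-SVP//B3LYP-D3(BJ)/def2-SVP in the gas phase. The next functional name also comes with two basis sets. Here the step shows a barrier of 14.6 kcal/mol in electronic energy above the separated molecules at M06-2X/6-31G(d)//B3LYP-D3(BJ)/def2-SVP in the gas phase. Its partner level yields a barrier of 18.7 kcal/mol in electronic energy above the separated molecules at M06-2X/def2-TZVP//B3LYP-D3(BJ)/def2-SVP in the gas phase. The remaining level gives a barrier of 12.0 kcal/mol in electronic energy above the separated molecules at PBE0-D3(BJ)/def2-SVP//B3LYP-D3(BJ)/def2-SVP in the gas phase.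

What separates the two ends of the step? The level of the optimisation gives a -50.6 kcal/mol reaction energy in electronic energy between the separate, relaxed molecules of the two sides at B3LYP-D3(BJ)/def2-SVP in the gas phase. The next entry is a -46.1 kcal/mol reaction energy in electronic energy between the separate, relaxed molecules of the two sides at B3LYP/6-31G(d)//B3LYP-D3(BJ)/def2-SVP in the gas phase. Its partner level yields a -42.2 kcal/mol reaction energy in electronic energy between the separate, relaxed molecules of the two sides at B3LYP/def2-SVP//B3LYP-D3(BJ)/def2-SVP in the gas phase. The following functional name brings a -56.2 kcal/mol reaction energy in electronic energy between the separate, relaxed molecules of the two sides at M06-2X/6-31G(d)//B3LYP-D3(BJ)/def2-SVP in the gas phase. Beside it stands a -48.1 kcal/mol reaction energy in electronic energy between the separate, relaxed molecules of the two sides at M06-2X/def2-TZVP//B3LYP-D3(BJ)/def2-SVP in the gas phase. The remaining level yields a -59.1 kcal/mol reaction energy in electronic energy between the separate, relaxed molecules of the two sides at PBE0-D3(BJ)/def2-SVP//B3LYP-D3(BJ)/def2-SVP in the gas phase.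

Now the barriers once again, each set against the level of the optimisation, in the same order of levels. For the opening pair of basis sets, with B3LYP-D3(BJ)/def2-SVP as the reference, B3LYP/6-31G(d)//B3LYP-D3(BJ)/def2-SVP gives a barrier, counted from the separated molecules, that is 6.8 kcal/mol higher, in electronic energy in the gas phase (this shift includes the effect of dropping the dispersion correction). Beside that, with B3LYP-D3(BJ)/def2-SVP as the reference, B3LYP/def2-SVP//B3LYP-D3(BJ)/def2-SVP gives a barrier, counted from the separated molecules, that is 8.6 kcal/mol higher, in electronic energy in the gas phase. Turning to the next functional name, with B3LYP-D3(BJ)/def2-SVP as the reference, M06-2X/6-31G(d)//B3LYP-D3(BJ)/def2-SVP gives a barrier, counted from the separated molecules, that is 2.2 kcal/mol higher, in electronic energy in the gas phase. Its partner level completes that pair: with B3LYP-D3(BJ)/def2-SVP as the reference, M06-2X/def2-TZVP//B3LYP-D3(BJ)/def2-SVP gives a barrier, counted from the separated molecules, that is 6.3 kcal/mol higher, in electronic energy in the gas phase. For the remaining level, with B3LYP-D3(BJ)/def2-SVP as the reference, PBE0-D3(BJ)/def2-SVP//B3LYP-D3(BJ)/def2-SVP moves the barrier, counted from the separated molecules, by no more than 0.4 kcal/mol, in electronic energy in the gas phase: the two values count as about the same.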